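`C[C:3](N)([OH:7])/[CH:8]=[CH:2]\N`

The bonds change within a ring of four reacting atoms at the saddle point: C3, C2, C8 and O7. In the reactant `C[C:3](N)([OH:7])/[CH:8]=[CH:2]\N`, C3 bears a methyl group, an amino group and the hydroxyl oxygen O7, and it is joined to C8. C8 in turn is doubly bonded to C2, which bears the second amino group.

What has to happen to reach `C[C:3]1(N)[CH:2](N)[CH:8]1[OH:7]`? C3-C2 forms, and this closes a ring of three carbon atoms in the product. C8-O7 forms while C3-O7 breaks, so the hydroxyl group moves from one carbon atom to its neighbour. C8-C2 drops to a single bond.

Where do the structures come from? The saddle point and the minima on both sides of it were optimised at B3LYP-D3(BJ)/def2-SVP in the gas phase. Every other level named below is an energy evaluation on those same structures.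

How are the energies counted? Throughout, barriers are counted from the minimum at the reactant end of the path; unless something else is named they are given in electronic energy, in the gas phase, at B3LYP-D3(BJ)/def2-SVP.

How high is the saddle point at the level that gave the geometries? For this shift of the hydroxyl group with ring closure the calculation finds a barrier in electronic energy above the minimum at the reactant end of the path at B3LYP-D3(BJ)/def2-SVP in the gas phase that comes to 63.7 kcal/mol.

What does the same step cost when the energies alone are taken anew? One answer is a barrier in electronic energy above the minimum at the reactant end of the path at B3LYP/def2-SVP//B3LYP-D3(BJ)/def2-SVP in the gas phase that comes to 63.3 kcal/mol. A second is a barrier in electronic energy above the minimum at the reactant end of the path at M06-2X/def2-TZVP//B3LYP-D3(BJ)/def2-SVP in the gas phase that comes to 68.6 kcal/mol. The third is a barrier in electronic energy above the minimum at the reactant end of the path at ωB97M-V/def2-TZVP//B3LYP-D3(BJ)/def2-SVP in the gas phase that comes to 66.5 kcal/mol.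

And where does the product minimum lie against the reactant minimum? The geometry's own level yields a reaction energy in electronic energy between the minima at the two ends of the path at B3LYP-D3(BJ)/def2-SVP in the gas phase that comes to 17.1 kcal/mol. Beside it stands a reaction energy in electronic energy between the minima at the two ends of the path at B3LYP/def2-SVP//B3LYP-D3(BJ)/def2-SVP in the gas phase that comes to 17.0 kcal/mol. Then comes a reaction energy in electronic energy between the minima at the two ends of the path at M06-2X/def2-TZVP//B3LYP-D3(BJ)/def2-SVP in the gas phase that comes to 15.6 kcal/mol. The list closes with a reaction energy in electronic energy between the minima at the two ends of the path at ωB97M-V/def2-TZVP//B3LYP-D3(BJ)/def2-SVP in the gas phase that comes to 16.7 kcal/mol.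

How far does each barrier stand from that of the geometry's own level? To begin, going from B3LYP-D3(BJ)/def2-SVP to B3LYP/def2-SVP//B3LYP-D3(BJ)/def2-SVP, in electronic energy in the gas phase, moves the barrier, counted from the minimum at the reactant end of the path, by 0.4 kcal/mol, which counts as about the same. Next, going from B3LYP-D3(BJ)/def2-SVP to M06-2X/def2-TZVP//B3LYP-D3(BJ)/def2-SVP, in electronic energy in the gas phase, raises the barrier, counted from the minimum at the reactant end of the path, by 5.0 kcal/mol. Finally, going from B3LYP-D3(BJ)/def2-SVP to ωB97M-V/def2-TZVP//B3LYP-D3(BJ)/def2-SVP, in electronic energy in the gas phase, raises the barrier, counted from the minimum at the reactant end of the path, by 2.9 kcal/mol.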